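`C[B:9](C)[O:7][CH:2]=[CH2:6].COC[CH:4]=[O:8]`

C6-C4 and B9-O8 are the bonds to be made, and O7-B9 is the bond to be broken, in `C[B:9](C)[O:7][CH:2]=[CH2:6].COC[CH:4]=[O:8]>>COC[C@@H:4]([CH2:6][CH:2]=[O:7])[O:8][B:9](C)C`.

The step drawn here, read from left to right, is an aldol addition of a boron enolate to an aldehyde over a ring of six in which boron passes from the enolate's oxygen to the aldehyde's.

What stands on the left? One molecule is a two-carbon chain: C6 is a methylene end, joined by a double bond to C2, and C2 carries one hydrogen and O7. O7 is bonded to B9, which carries two methyl groups. The other molecule is an aldehyde: C4 carries one hydrogen and a methoxymethyl group, and is joined to O8 by a double bond.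

What stands on the right? There is one molecule. C4 carries four different partners: hydrogen, the methoxymethyl group, C6 and O8. It is drawn as a stereocentre with one defined configuration. O8 carries the boron with its two methyl groups. C6 is a methylene link between C4 and C2, and C2 is the carbon of a new aldehyde group.

Which drawn bonds change their order between the two sides? C2-O7 rises to a double bond. C6-C2 drops to a single bond. O8-C4 drops to a single bond.

A reaction energy is the difference between the separate, relaxed molecules of the two sides; the comparison is of electronic energies in the gas phase; both levels are run on one set of geometries, from B3LYP-D3(BJ)/def2-SVP. For this step the calculation gives a reaction energy of -29.1 kcal/mol at M06-2X/def2-TZVP and of -30.1 kcal/mol at ωB97M-V/def2-TZVP; that is a shift of -1.0 kcal/mol. In this class, with 54 steps counted, the same change of level shifts the reaction energy by -0.7 kcal/mol in the median, by -1.0 kcal/mol to -0.2 kcal/mol in eight of ten; among those counted, this step lies at the lower end of that span. As to a further step of the class, the estimate of the reaction energy at ωB97M-V/def2-TZVP is the value at M06-2X/def2-TZVP less 0.7 kcal/mol, allowing 0.5 kcal/mol (how far the span above reaches from its median); the margin is on the shift between the two levels alone, not on how accurate either level is. Worked on this step, -29.1 kcal/mol less 0.7 kcal/mol makes -29.8 kcal/mol, against -30.1 kcal/mol at ωB97M-V/def2-TZVP, 0.3 kcal/mol away, inside the margin.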